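Start with the groups on and next to the reacting atoms, which you can read straight off the drawing: `C=C([C:7](C)=[C:6]=[CH2:2])[N:1](C)C>>C=C1[C-:7](C)[C:6](=[CH2:2])[N+:1]1(C)C`. What changes in this step is this: a carbon-nitrogen bond forms and a carbon-carbon double bond becomes a single bond; the class of this step holds steps that start from one molecule, taken from a public data set and computed anew, that share one pattern of such changes with it. The sorting looks at the changing bonds and at which of them share an atom, at nothing beyond in the molecule; the members hold up to 10 non-hydrogen atoms.

What does the reactant hold? You see one open-chain molecule. N1 carries two methyl groups and is bonded to a carbon that also bears a terminal methylene. That same carbon is bonded to C7. C7 carries a methyl group and a double bond to C6, and C6 has a second double bond, to the methylene end C2, so C7, C6 and C2 make up an allene unit. How are N1 and C6 linked before the step? Through two atoms: the carbon with the terminal methylene, then C7.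

Now, what happens to the bonds? N1-C6 forms, and C6-C7 drops to a single bond. What is new in the product? You now have a four-membered ring of N1, C6, C7 and the carbon with the terminal methylene. N1 bears its two methyl groups and a formal positive charge, C7 bears its methyl group and a formal negative charge, and C6 bears the methylene end C2 outside the ring.

In this class one molecule passes through the saddle point; level, geometries and harmonic frequencies: B3LYP-D3(BJ)/def2-SVP, gas phase; both barriers count from the minimum at the reactant end of the path. Vibrations keep half a quantum each even at absolute zero: the zero-point energy; its change on the way to the saddle point goes into the barrier. This step's barrier: 32.4 kcal/mol in electronic energy, 30.9 kcal/mol with zero-point energy; the correction is -1.5 kcal/mol. The class is counted over 77 steps: their median correction is -2.0 kcal/mol, and four in five of them fall between -2.7 kcal/mol and -1.3 kcal/mol; the step told here lies inside that range. The rule to carry over: electronic barrier less 2.0 kcal/mol gives the barrier with zero-point energy, within 0.7 kcal/mol for at least four in five counted steps. 32.4 kcal/mol less 2.0 kcal/mol leaves 30.4 kcal/mol; computed: 30.9 kcal/mol; the gap, 0.5 kcal/mol, lies inside the margin.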